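How high is the barrier of the step `c1(NC(c2c([c:4]c(F)cc2)OC[CH:7]=[CH2:8])=O)cc(c(=O)[nH]c1)-c1cc(ccc1)C>>c1(c(-c2cc(C)ccc2)cc(c[nH]1)NC(=O)c1ccc([c:4]2[C@H:7]([CH2:8])COc12)F)=O`, and how far apart are C7 and C4 at the transition state? As drawn, C4 bears the unpaired electron and stands in the benzene ring between the carbon carrying the fluorine and the carbon carrying the allyloxy group. From that oxygen, a methylene group leads to C7, which is double-bonded to the terminal C8. The bond C7-C4 forms, and C8-C7 turns into a single bond. In the product the unpaired electron sits on C8. As drawn, the step is an attack of an aryl radical on an allyl group that makes a five-membered ring.

The forecaster reasoned that an aryl radical would be very reactive, with the unpaired electron in an in-plane orbital and no delocalisation to lose. It expected a strongly exothermic step, since a strong carbon-carbon bond would replace a pi bond. The forecaster judged the remaining costs small. Rotation of the allyl chain would be needed to turn the alkene pi orbital toward the radical lobe, and the short tether would force a less than ideal angle of approach. The forecaster expected an early transition state with a long forming C7-C4 bond.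

The alkene of the reactant has C8-C7 measuring 1.32 Å at the reactant end of the path. The transition state shows C7-C4 of length 2.40 Å in the transition structure, beside C8-C7 at 1.34 Å in the transition state. For the forming bond, the forecast of 2.28 Å for C7-C4 was 0.12 Å too short. The product has C7-C4 at 1.52 Å at the path's end, beside C8-C7 of length 1.48 Å at the product end of the path.

Now the energy. The geometries and energies are those of OrbMol v2 (a neural network potential). The zero is the minimum on the reactant side, with gas-phase electronic energy. The computation shows a barrier of 1.2 kcal/mol. The blind guess of 6.0 kcal/mol for the barrier ended up 4.8 kcal/mol too high. For the step as a whole, the answer is a -37.7 kcal/mol reaction energy, from the first minimum to the last. The path was traced from a single starting conformer. The potential aims to copy ωB97M-V/def2-TZVPD.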